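A: The reactant `COC(=O)C[C@@:6]1(C)[CH2:3][C:1](=O)[O:8]1` is a four-membered ring with one oxygen in it. C1 carries the carbonyl oxygen and is bonded to the ring oxygen O8 and to the ring methylene C3. C6 closes the ring between C3 and O8; it carries a methyl group and a side chain and has no hydrogen.

B: What is the side chain?

A: A methylene that leads to a methyl ester, so the ester carbon is one methylene away from C6.

B: Which bonds change?

A: C3-C1 breaks and C6-O8 breaks. C3-C6 rises to a double bond, and O8-C1 rises to a double bond. The products are `C=C(C)CC(=O)OC` and `O=C=O`.

B: How high is the saddle point between them, and does one number say it?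

A: Start with the convention. Unless something else is named, an energy here is an electronic energy at ωB97M-V/def2-TZVP on geometries from B3LYP-D3(BJ)/def2-SVP in the gas phase, and a barrier is counted from the reactant at its lowest located minimum. On that footing, the step has a barrier in electronic energy above the reactant at its lowest located minimum at ωB97M-V/def2-TZVP//B3LYP-D3(BJ)/def2-SVP in the gas phase that comes to 39.7 kcal/mol.

B: That is the bare electronic energy. What comes with zero-point energy?

A: The calculation has a barrier in electronic energy with zero-point energy above the reactant at its lowest located minimum at ωB97M-V/def2-TZVP//B3LYP-D3(BJ)/def2-SVP in the gas phase that comes to 37.6 kcal/mol.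

B: And enthalpy?

A: Here the step shows a barrier in enthalpy above the reactant at its lowest located minimum at ωB97M-V/def2-TZVP//B3LYP-D3(BJ)/def2-SVP in the gas phase that comes to 37.8 kcal/mol.

B: Free energy next, with the low modes left harmonic?

A: That gives a barrier in free energy (harmonic, 1 atm) above the reactant at its lowest located minimum at ωB97M-V/def2-TZVP//B3LYP-D3(BJ)/def2-SVP in the gas phase that comes to 37.4 kcal/mol.

B: And with the low modes after Grimme?

A: Then the step has a barrier in free energy (low modes after Grimme, 1 atm) above the reactant at its lowest located minimum at ωB97M-V/def2-TZVP//B3LYP-D3(BJ)/def2-SVP in the gas phase that comes to 37.4 kcal/mol.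

B: What about the standard state?

A: A standard state fixes the concentration at which each dissolved species is counted in its free energy. On the molar scale, the harmonic treatment gives a barrier in free energy (harmonic, 1 M) above the reactant at its lowest located minimum at ωB97M-V/def2-TZVP//B3LYP-D3(BJ)/def2-SVP in the gas phase that comes to 37.4 kcal/mol. The Grimme treatment on that scale gives a barrier in free energy (low modes after Grimme, 1 M) above the reactant at its lowest located minimum at ωB97M-V/def2-TZVP//B3LYP-D3(BJ)/def2-SVP in the gas phase that comes to 37.4 kcal/mol. On the level of the geometries, going from electronic energy to free energy (harmonic, 1 M) at B3LYP-D3(BJ)/def2-SVP in the gas phase lowers the barrier, counted from the reactant at its lowest located minimum, by 2.3 kcal/mol.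

B: Now keep the geometries and change the level. What does each one give?

A: With the saddle point and the minima on both sides kept as optimised at B3LYP-D3(BJ)/def2-SVP, the barrier in electronic energy above the reactant at its lowest located minimum in the gas phase comes to 33.4 kcal/mol at B3LYP-D3(BJ)/def2-SVP, 35.4 kcal/mol at B3LYP/6-31G(d), 43.2 kcal/mol at M06-2X/6-31G(d), 40.7 kcal/mol at M06-2X/def2-TZVP and 39.7 kcal/mol at ωB97M-V/def2-TZVP.

B: And each against the level of the geometries?

A: Set against B3LYP-D3(BJ)/def2-SVP, B3LYP/6-31G(d)//B3LYP-D3(BJ)/def2-SVP raises the barrier, counted from the reactant at its lowest located minimum, by 2.0 kcal/mol, both in electronic energy in the gas phase. Next, set against B3LYP-D3(BJ)/def2-SVP, M06-2X/6-31G(d)//B3LYP-D3(BJ)/def2-SVP raises the barrier, counted from the reactant at its lowest located minimum, by 9.8 kcal/mol, both in electronic energy in the gas phase. Finally, set against B3LYP-D3(BJ)/def2-SVP, M06-2X/def2-TZVP//B3LYP-D3(BJ)/def2-SVP raises the barrier, counted from the reactant at its lowest located minimum, by 7.3 kcal/mol, both in electronic energy in the gas phase.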